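In the azide `CC(C)(C)[N:8]=[N+:4]=[N-:6]` the tert-butyl group sits on N8, N4 stands in the middle of the nitrogen chain, and N6 is the bare terminal nitrogen. In `CN(C)[CH:1]=[CH2:7]` the dimethylamino group sits on C1, while C7, the other end of the double bond, carries hydrogens alone. The step as drawn is `CC(C)(C)[N:8]=[N+:4]=[N-:6].CN(C)[CH:1]=[CH2:7]>>CN(C)[C@@H:1]1[N:6]=[N:4][N:8](C(C)(C)C)[CH2:7]1`. The step drawn here, read from left to right, is a 1,3-dipolar cycloaddition of an azide to an alkene. The nitrogen with the tert-butyl group pairs with the methylene end, and the carbon with the dimethylamino group pairs with the bare terminal nitrogen. N8-C7 and N6-C1 are the two new bonds, and they close a ring of five atoms in the product. N8-N4 drops to a single bond, and C7-C1 drops to a single bond.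

The saddle point of this step and the minima on both sides were optimised at B3LYP-D3(BJ)/def2-SVP in the gas phase; at that saddle point the reacting atoms form a ring of five atoms. Every other level here is a single point on those structures. How high is the barrier at the level of the geometry? What reaction energy goes with it? And how far does each number differ at the other levels?

Unless the sentence names something else, read every energy as electronic energy at B3LYP-D3(BJ)/def2-SVP in the gas phase and every barrier as measured from the separated molecules. The calculation assigns the step a barrier of 21.0 kcal/mol at B3LYP-D3(BJ)/def2-SVP in the gas phase, in electronic energy, above the separated molecules. The step also has a -21.9 kcal/mol reaction energy at B3LYP-D3(BJ)/def2-SVP in the gas phase, in electronic energy, between the separate, relaxed molecules of the two sides.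

The first comparison keeps the functional and takes another basis set. What does B3LYP-D3(BJ)/6-31G(d) make of the structures? That single point gives a barrier of 19.2 kcal/mol at B3LYP-D3(BJ)/6-31G(d)//B3LYP-D3(BJ)/def2-SVP in the gas phase, in electronic energy, above the separated molecules. Beside it stands a -24.8 kcal/mol reaction energy at B3LYP-D3(BJ)/6-31G(d)//B3LYP-D3(BJ)/def2-SVP in the gas phase, in electronic energy, between the separate, relaxed molecules of the two sides. Set against B3LYP-D3(BJ)/def2-SVP, B3LYP-D3(BJ)/6-31G(d)//B3LYP-D3(BJ)/def2-SVP lowers the barrier, counted from the separated molecules, by 1.8 kcal/mol; both barriers are in electronic energy in the gas phase.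

One further level remains, and it differs from the level of the geometry in both functional and basis set. Its single point yields a barrier of 26.1 kcal/mol at ωB97X-D/6-311+G(d,p)//B3LYP-D3(BJ)/def2-SVP in the gas phase, in electronic energy, above the separated molecules. The two sides of the step are then parted by a -26.7 kcal/mol reaction energy at ωB97X-D/6-311+G(d,p)//B3LYP-D3(BJ)/def2-SVP in the gas phase, in electronic energy, between the separate, relaxed molecules of the two sides. Set against B3LYP-D3(BJ)/def2-SVP, ωB97X-D/6-311+G(d,p)//B3LYP-D3(BJ)/def2-SVP raises the barrier, counted from the separated molecules, by 5.1 kcal/mol; both barriers are in electronic energy in the gas phase.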